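In `CC#[C-:5]`, C5 carries the formal negative charge at one end of a carbon-carbon triple bond, and the other end of that triple bond bears a methyl group. The partner `BrC1=CCC[C:6]1=[O:9]` is a ring of five atoms. In it, C6 carries O9 as a carbonyl group, and the ring atom next to C6 bears the bromine and stands in the ring double bond.

Drawn whole, the step reads `CC#[C-:5].BrC1=CCC[C:6]1=[O:9]>>CC#[C:5][C@:6]1([O-:9])CCC=C1Br`. The bond C5-C6 forms, and C6-O9 drops to a single bond, with the formal negative charge now on O9.

The step drawn here, read from left to right, is a 1,2-addition of a nucleophile to the carbonyl group of an unsaturated carbonyl compound.

How high is the barrier of this step? And how does that height depend on the kind of energy and on the starting point of the count?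

What follows is electronic energy at ωB97M-V/def2-TZVP on geometries from B3LYP-D3(BJ)/ma-def2-SVP (with p functions on hydrogen) in a conductor-like polarizable continuum model of dimethyl sulfoxide wherever nothing else is named, with each barrier counted from the separated molecules; the geometries were optimised in that medium too. The calculation places the saddle point at a 6.3 kcal/mol barrier in electronic energy above the separated molecules at ωB97M-V/def2-TZVP//B3LYP-D3(BJ)/ma-def2-SVP (with p functions on hydrogen) in a conductor-like polarizable continuum model of dimethyl sulfoxide.

What happens once the molecules are allowed to vibrate? Zero-point energy is the vibrational energy that a molecule keeps even in its lowest quantum state. With that term included, the saddle point stands at a 6.9 kcal/mol barrier in electronic energy with zero-point energy above the separated molecules at ωB97M-V/def2-TZVP//B3LYP-D3(BJ)/ma-def2-SVP (with p functions on hydrogen) in a conductor-like polarizable continuum model of dimethyl sulfoxide. The enthalpy count yields a 6.8 kcal/mol barrier in enthalpy above the separated molecules at ωB97M-V/def2-TZVP//B3LYP-D3(BJ)/ma-def2-SVP (with p functions on hydrogen) in a conductor-like polarizable continuum model of dimethyl sulfoxide.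

And free energy? Here the calculation arrives at a 16.1 kcal/mol barrier in free energy (harmonic, 1 atm) above the separated molecules at ωB97M-V/def2-TZVP//B3LYP-D3(BJ)/ma-def2-SVP (with p functions on hydrogen) in a conductor-like polarizable continuum model of dimethyl sulfoxide. Treating the low modes after Grimme gives a 17.7 kcal/mol barrier in free energy (low modes after Grimme, 1 atm) above the separated molecules at ωB97M-V/def2-TZVP//B3LYP-D3(BJ)/ma-def2-SVP (with p functions on hydrogen) in a conductor-like polarizable continuum model of dimethyl sulfoxide.

The standard state is the remaining choice in this count. The harmonic treatment now gives a 14.2 kcal/mol barrier in free energy (harmonic, 1 M) above the separated molecules at ωB97M-V/def2-TZVP//B3LYP-D3(BJ)/ma-def2-SVP (with p functions on hydrogen) in a conductor-like polarizable continuum model of dimethyl sulfoxide. For the treatment after Grimme, the figure is a 15.8 kcal/mol barrier in free energy (low modes after Grimme, 1 M) above the separated molecules at ωB97M-V/def2-TZVP//B3LYP-D3(BJ)/ma-def2-SVP (with p functions on hydrogen) in a conductor-like polarizable continuum model of dimethyl sulfoxide.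

From where is the barrier counted? The two partners also form a complex, and this offers a second starting point. From there the saddle point stands at a 9.5 kcal/mol barrier in electronic energy above the complex of the two partners at ωB97M-V/def2-TZVP//B3LYP-D3(BJ)/ma-def2-SVP (with p functions on hydrogen) in a conductor-like polarizable continuum model of dimethyl sulfoxide. On the free-energy side, the same starting point gives a 10.4 kcal/mol barrier in free energy (harmonic, 1 M) above the complex of the two partners at ωB97M-V/def2-TZVP//B3LYP-D3(BJ)/ma-def2-SVP (with p functions on hydrogen) in a conductor-like polarizable continuum model of dimethyl sulfoxide.

How far apart do the two starting points lie at the level of the geometries? Counted from the complex of the two partners the barrier in electronic energy at B3LYP-D3(BJ)/ma-def2-SVP (with p functions on hydrogen) in a conductor-like polarizable continuum model of dimethyl sulfoxide is 3.6 kcal/mol higher than counted from the separated molecules. The depth of the complex is no sharp number here: in a double-zeta basis close partners borrow each other's basis functions, and that lowers both the complex and the transition state by a few kcal/mol against the separated molecules.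

Where does the step lead, once C5 is bonded to C6?

The step has a reaction energy of -10.3 kcal/mol in electronic energy between the minima at the two ends of the path at B3LYP-D3(BJ)/ma-def2-SVP (with p functions on hydrogen) in a conductor-like polarizable continuum model of dimethyl sulfoxide.

It also has a reaction energy of -8.2 kcal/mol in electronic energy between the minima at the two ends of the path at ωB97M-V/def2-TZVP//B3LYP-D3(BJ)/ma-def2-SVP (with p functions on hydrogen) in a conductor-like polarizable continuum model of dimethyl sulfoxide.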